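Which bonds have to be made and broken in `C[C:6]([O:8][C@H:1](CO)[CH:4]=[CH2:2])=[CH2:9]>>C[C:6](=[O:8])[CH2:9][CH2:2]/[CH:4]=[CH:1]/CO`? C9-C2 forms. O8-C1 breaks. As drawn, from left to right, this step is a Claisen-type [3,3]-sigmatropic rearrangement of an allyl vinyl or allyl aryl ether, sulfide or amine.

What is the starting molecule? It is an open-chain ether whose oxygen, O8, links two carbon fragments. One neighbour of O8 is C6, which bears a methyl group and a double bond to the terminal methylene carbon C9. The other neighbour of O8 is C1, a stereocentre that bears one hydrogen, a hydroxymethyl group and C4. C4 in turn bears one hydrogen and a double bond to the terminal methylene carbon C2. The two carbons that have to join, C9 and C2, are thus the outer ends of the two double bonds.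

Which other bonds change? Four bonds change their order in the same step, along the chain C9, C6, O8, C1, C4, C2. C6-O8 rises to a double bond, and C9-C6 drops to a single bond. C1-C4 rises to a double bond, and C4-C2 drops to a single bond.

What shape do the reacting atoms take at the saddle point? There, in the calculation, these six atoms form a ring with the shape of a boat.

What is new in the product? O8 is now a ketone oxygen on C6, which keeps its methyl group. C9 and C2 are two joined methylene carbons that link this carbonyl carbon to the new double bond C1-C4, drawn trans. C1 now bears one hydrogen and the hydroxymethyl group, so the stereocentre of the reactant is gone.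

On geometries from B3LYP-D3(BJ)/def2-SVP throughout: electronic energies in the gas phase, with barriers from the reactant at its lowest located minimum. This step's barrier is 26.0 kcal/mol at B3LYP-D3(BJ)/def2-SVP and 25.2 kcal/mol at B3LYP-D3(BJ)/def2-TZVP: it moves by -0.8 kcal/mol. In its class, 2,091 steps computed alike, the same change comes to -1.3 kcal/mol in the median and to between -2.2 kcal/mol and -0.1 kcal/mol in eight of ten: this step lies inside that span. For a next step of this class computed alike: add the class's median to the barrier at B3LYP-D3(BJ)/def2-SVP and allow for 1.2 kcal/mol: so near the sum came to the barrier at B3LYP-D3(BJ)/def2-TZVP in eight of ten or more of these steps. For this step too the sum came within the allowance: 24.7 kcal/mol, 0.5 kcal/mol from its barrier at B3LYP-D3(BJ)/def2-TZVP. This step's barrier is better taken from ωB97M-V/def2-TZVP, which on the same geometries gives 33.3 kcal/mol.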